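Student: If I swap the methyl group on the alkene for an amino group, what does that do to the four-membered ring closure with carbonic acid?

Tutor: What does one changed group on a bond-forming carbon do to the barrier and to the saddle point? Begin with the drawn structures. The methyl member is `O[C:7](O)=[O:6].C[CH:8]=[CH2:3]>>C[C@H:8]1[C:7](O)(O)[O:6][CH2:3]1`, and the amino member is `O[C:7](O)=[O:6].N[CH:8]=[CH2:3]>>N[C@@H:8]1[C:7](O)(O)[O:6][CH2:3]1`. In both, `[O:6]=[C:7](O)O` brings the double bond C7-O6, and the alkene brings C8-C3. Two new bonds are needed for the product: C8-C7 forms and C3-O6 forms. The four reacting atoms make a ring of four at the saddle point, and the product is a four-membered ring with one oxygen in it. In that product C8-C3 drops to a single bond, and C7-O6 drops to a single bond too.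

The group that varies stands on C8 itself, an atom that takes on a new bond. It is one atom away from C3. Three questions are open. How high is each barrier? How does the new bond at C8 look at each saddle point? And what of the new bond at C3, next door?

For the barrier we need a convention: energies are given in electronic energy at B3LYP-D3/TZVP in the gas phase, unless something else is named, and a barrier is counted from the separate reactants, each as the data set optimised it on its own. The energies are the RGD1 data set's own, at B3LYP-D3/TZVP; the set assigned each saddle point to its reaction with a trained classifier and reports no path followed from any of them at a DFT level; bond orders and charges are ours, at B3LYP-D3(BJ)/def2-SVP on the data set's geometries. With that in place, the calculation gives the effect of the swap: from the methyl member to the amino member the barrier in electronic energy at B3LYP-D3/TZVP in the gas phase (above the separate reactants, each as the data set optimised it on its own) goes up by 3.4 kcal/mol, from 51.9 kcal/mol to 55.3 kcal/mol.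

Now the saddle points, bond by bond. The group stands on C8. The bond to ask about next is the one between C8 and C7. On its length, the calculation finds that C7-C8 at the transition state of the amino member, 1.99 Å, is longer than C8-C7 at the transition state of the methyl member, 1.95 Å. How much of its change has that bond made? A word on the measure: bond orders are Wiberg bond orders in the IAO basis, at B3LYP-D3(BJ)/def2-SVP on the data set's geometries. By that measure, the share of its change in bond order that C8-C7 has made at the transition state of the methyl member, 46%, and the share of its change in bond order that C7-C8 has made at the transition state of the amino member, 43%, are about the same.

Then comes the bond from C3 to O6. For its length, the calculation finds that C3-O6 at the transition state of the methyl member, 1.99 Å, is longer than O6-C3 at the transition state of the amino member, 1.94 Å. For its share of change, the share of its change in bond order that C3-O6 has made at the transition state of the methyl member, 35%, and the share of its change in bond order that O6-C3 has made at the transition state of the amino member, 36%, are about the same.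

Where does each saddle point stand between its two sides? The calculation says that the transition state of the methyl member is central, and that the transition state of the amino member is early.

What remains is the energy of the ring product against the reactants, and there the calculation finds that the reaction energy in electronic energy at B3LYP-D3/TZVP in the gas phase (between the molecules of the two sides, each as the data set optimised it on its own) for the amino member, 7.4 kcal/mol, is higher than that for the methyl member, 3.8 kcal/mol.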